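Eyes on the board, please: `C/[C:1](=[CH:7]/[CH:6]=[N:3]/c1ccoc1)[O:5][SiH:9](C)C>>C[C:1](/[CH:7]=[CH:6]\[N:3](c1ccoc1)[SiH:9](C)C)=[O:5]`. The forecaster thought that the lone pair on N3 should attack silicon while the O5-Si9 bond would loosen.

What can you read off the drawing yourself? On the left, C1 carries a methyl group and O5, and O5 carries Si9, a silicon with two methyl groups and one hydrogen. C1 is double-bonded to C7, C7 is joined to C6, and C6 is double-bonded to N3, which bears a furan ring. On the right, Si9 sits on N3 and C1-O5 rises to a double bond. C6-C7 rises to a double bond as well, and N3-C6 and C7-C1 each drop to a single bond. So one bond forms, N3-Si9, and one bond breaks, O5-Si9. The step drawn here, read from left to right, is a 1,5-shift of a silyl group from oxygen to nitrogen.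

Now put yourself in the forecaster's place, with nothing but these structures. What would the saddle point look like? The forecaster reasoned that silicon would tolerate an expanded coordination sphere. It pictured both partial bonds at the saddle point stretched yet short of broken. It expected the bond to oxygen to be stretched from its normal length and the bond to nitrogen to stand somewhat longer than that.

Where on the path would that saddle point lie? The forecaster reasoned that a silicon-oxygen bond should be stronger than a silicon-nitrogen bond. It thought that the conjugation gained on the right should partly make up for that. It concluded that the step should be close to thermoneutral or modestly uphill, so the transition state should sit near the middle of the path.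

And how high would the climb be? The forecaster argued that the furan ring on N3 would lower the nucleophilicity of nitrogen and raise the barrier. It expected the hydrogen on silicon to make silicon a slightly better acceptor and to lower the barrier a bit. It guessed a figure for the barrier from those effects.

Now turn to the calculation, and begin with the height of the climb. What follows is electronic energy at ωB97M-V/def2-TZVP on geometries from B3LYP-D3(BJ)/def2-SVP in the gas phase wherever nothing else is named, with each barrier counted from the reactant at its lowest located minimum. The climb comes out as a barrier of 4.9 kcal/mol in electronic energy above the reactant at its lowest located minimum at ωB97M-V/def2-TZVP//B3LYP-D3(BJ)/def2-SVP in the gas phase. The blind forecast of 24.0 kcal/mol for the barrier in electronic energy above the reactant at its lowest located minimum at ωB97M-V/def2-TZVP//B3LYP-D3(BJ)/def2-SVP in the gas phase was 19.1 kcal/mol too high. For the two sides of the step, the calculation has a reaction energy of 0.8 kcal/mol in electronic energy between the separate, relaxed molecules of the two sides at ωB97M-V/def2-TZVP//B3LYP-D3(BJ)/def2-SVP in the gas phase.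

What about the two bonds at silicon? You can take the bond that breaks, where the computed path has O5-Si9 at 1.71 Å at the reactant end of the path and O5-Si9 at 1.87 Å at the transition state. The forecast of 1.95 Å for O5-Si9 was 0.08 Å too long, which counts as a hit. Now look at the new bond on nitrogen, which ends as N3-Si9 at 1.84 Å at the product end of the path, while the saddle point on the way there has N3-Si9 at 2.04 Å at the transition state. The forecast of 2.15 Å for N3-Si9 was 0.11 Å too long, which counts as a hit.

Turn now to the saddle point itself. By bond order is meant the Wiberg bond order in the IAO basis, by charge the IAO charge, at B3LYP-D3(BJ)/def2-SVP. The two bonds at silicon carry a bond order of 0.49 for N3-Si9 at the transition state and a bond order of 0.48 for O5-Si9. Along the chain you find a bond order of 1.32 for C6-C7 and a bond order of 1.33 for C1-O5. The remaining two bonds of the chain stand at a bond order of 1.52 for N3-C6 and a bond order of 1.41 for C7-C1.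

What do the atoms carry? For silicon, the calculation has 1.15 e on Si9 at the reactant end of the path and 1.09 e on Si9 at the transition state. For oxygen, you have -0.54 e on O5 at the reactant end of the path and -0.50 e on O5 at the transition state. For nitrogen, there is -0.28 e on N3 at the reactant end of the path and -0.27 e on N3 at the transition state.

So how far has each bond at silicon come? N3-Si9 has covered 62% of the way to its product bond order, and O5-Si9 has covered 37% of the way to its product bond order. At the transition state, N3-Si9 is further along than O5-Si9. The optimised structure has a synchronicity of 0.74 at the transition state. The two forming and breaking bonds have made 50% of their change in bond order on average at the transition state. The blind forecast that the transition state would be central holds: the transition state is central.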